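`CC[c:1]1o[cH:2][cH:8][cH:5]1.O=C[C:6](F)=[CH2:4]`

Start with the bonds, class. Two new bonds have to be made: C1-C6 forms and C2-C4 forms. Nothing breaks outright. Within the furan, C1-C5 drops to a single bond and C8-C2 drops to a single bond, while C5-C8 rises to a double bond. In the other molecule, C6-C4 drops to a single bond.

Who are the two molecules? The furan is `CC[c:1]1[cH:5][cH:8][cH:2]o1`, and you find its ethyl group on C1. The alkene is `[CH2:4]=[C:6](F)C=O`, where C6 holds both the fluorine and the aldehyde group and C4 is the methylene end. With labels the whole step is `CC[c:1]1o[cH:2][cH:8][cH:5]1.O=C[C:6](F)=[CH2:4]>>CC[C@@:1]12O[C@@H:2]([CH:8]=[CH:5]1)[CH2:4][C@@:6]2(F)C=O`. Look at the product `CC[C@@:1]12[CH:5]=[CH:8][C@@H:2]([CH2:4][C@@:6]1(F)C=O)O2`: the oxygen now bridges C1 and C2, and C6 sits beside the carbon that holds the ethyl group.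

What does the saddle point look like? The reacting atoms form a ring of six atoms there, and it is the endo arrangement, with the aldehyde's carbonyl group s-cis to the C6-C4 double bond. The saddle point and the minima on both sides of it were optimised at B3LYP-D3(BJ)/def2-SVP; each further level is a single point on those geometries.

Now the questions you need to keep open. How high is the barrier at the level of the geometries? What do the two other levels give for the same step? And how far apart do the numbers lie?

A convention before any energy: energies are given in electronic energy at B3LYP-D3(BJ)/def2-SVP in the gas phase, unless something else is named, and a barrier is counted from the separated molecules.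

For the barriers, on the geometries optimised at B3LYP-D3(BJ)/def2-SVP, the saddle point's and those of the minima on both sides, the barrier in electronic energy above the separated molecules in the gas phase comes to 10.7 kcal/mol at B3LYP-D3(BJ)/def2-SVP, 17.0 kcal/mol at M06-2X/def2-TZVP and 17.5 kcal/mol at ωB97M-V/def2-TZVP.

What about the energy of the step as a whole? For the geometry's own level you get a reaction energy of -9.7 kcal/mol in electronic energy between the separate, relaxed molecules of the two sides at B3LYP-D3(BJ)/def2-SVP in the gas phase. The next level yields a reaction energy of -11.2 kcal/mol in electronic energy between the separate, relaxed molecules of the two sides at M06-2X/def2-TZVP//B3LYP-D3(BJ)/def2-SVP in the gas phase. The third one has a reaction energy of -14.9 kcal/mol in electronic energy between the separate, relaxed molecules of the two sides at ωB97M-V/def2-TZVP//B3LYP-D3(BJ)/def2-SVP in the gas phase.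

Now the shifts of the barrier, taken in the same order of levels. As you can check for yourself, going from B3LYP-D3(BJ)/def2-SVP to M06-2X/def2-TZVP//B3LYP-D3(BJ)/def2-SVP, in electronic energy in the gas phase, raises the barrier, counted from the separated molecules, by 6.2 kcal/mol. For the remaining level, going from B3LYP-D3(BJ)/def2-SVP to ωB97M-V/def2-TZVP//B3LYP-D3(BJ)/def2-SVP, in electronic energy in the gas phase, raises the barrier, counted from the separated molecules, by 6.7 kcal/mol.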